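Student: What happens to the atoms in `C[C:7]([C-:4](C#N)[N+:5](C1CCC1)=[CH2:3])=[O:9]>>C[C:7]1=[C:4](C#N)[N:5](C2CCC2)[CH2:3][O:9]1`?

Tutor: Start with the groups on the reacting atoms. C3 is a methylene end, doubly bonded to N5, and N5 carries a formal positive charge and a cyclobutyl group. C4 has a formal negative charge, is joined to N5 and bears the cyano group. C4 is also joined to C7, which bears a methyl group and is doubly bonded to O9. As drawn, from left to right, this step is a ring closure of an acyl azomethine ylide to a 4-oxazoline. Compare the two sides as drawn: C3-O9 forms. In the same step, N5-C3 drops to a single bond, C7-O9 drops to a single bond and C4-C7 rises to a double bond. The product as drawn holds a five-membered ring. That ring is built from C3, N5, C4, C7 and O9, and the formal charges are gone.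

What is open? How far has the new bond come at the transition state? What has happened to the other bonds there? Does anything lie between the two ends of the path?

Charges are IAO charges and bond orders are Wiberg bond orders in the IAO basis, at B3LYP-D3(BJ)/def2-SVP. The optimised transition state has a C3-O9 distance of 2.04 Å at the transition state, set against a C3-O9 distance of 1.45 Å at the product end of the path. The same structure shows a C3-O9 bond order of 0.36 at the transition state. C3-O9 stands at 33% of its change in bond order. The other bonds in play stand at a C4-C7 bond order of 1.34, an N5-C3 bond order of 1.45 and a C7-O9 bond order of 1.45. The transition state is early. The path has a single stage.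

And what of the charges on the two atoms that join? The calculation pairs C3 with a charge of -0.19 e at the reactant end of the path with C3 with a charge of -0.02 e at the transition state. Likewise, it pairs O9 with a charge of -0.47 e at the reactant end of the path with O9 with a charge of -0.45 e at the transition state.

Now, how high is the climb, and where does the step end? Unless something else is named, an energy here is a free energy (low modes after Grimme, 1 atm) at ωB97M-V/def2-TZVP on geometries from B3LYP-D3(BJ)/def2-SVP in the gas phase and a barrier is counted from the reactant at its lowest located minimum. The climb comes out as a barrier that comes to 7.5 kcal/mol above the reactant at its lowest located minimum, in free energy (low modes after Grimme, 1 atm) at ωB97M-V/def2-TZVP//B3LYP-D3(BJ)/def2-SVP in the gas phase. The step ends with a -8.2 kcal/mol reaction energy between the reactant and the product, each at its lowest located minimum, in free energy (low modes after Grimme, 1 atm) at ωB97M-V/def2-TZVP//B3LYP-D3(BJ)/def2-SVP in the gas phase.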